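How high is the barrier for opening this ring, and which number should I quote?

Let us start from the drawing: `CO[C:3]1=[C:7](OC)[C@H:8](OC(F)(F)F)[C:1]1=O>>CO[C:3](/[C:7](OC)=[CH:8]/OC(F)(F)F)=[C:1]=O`. C3 and C7 each carry a methoxy group, C8 carries a trifluoromethoxy group and a hydrogen, and C1 carries the carbonyl oxygen. The reactant has a ring of four carbon atoms. Going across the arrow, C1-C8 breaks, C1-C3 rises to a double bond, C7-C8 rises to a double bond, and C3-C7 drops to a single bond. As drawn, from left to right, this step is an electrocyclic ring opening of a cyclobutenone to a vinylketene.

From the structures alone, one would expect the oxygen on C8 to ease the barrier by rotating outward. The forecaster reasoned that the trifluoromethyl group would weaken that help. The forecaster reasoned that the two methoxy groups would stabilize the cyclic reactant, and that this would raise both the barrier and the reaction energy. The forecaster judged that the gain from opening the ring would roughly balance the loss of the carbonyl pi bond, but was mistaken in counting that bond as lost, since C1 keeps its double bond to oxygen in the ketene. It concluded that the opening would be uphill in electronic energy.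

We need one convention before any energy: energies are given in electronic energy at ωB97M-V/def2-TZVP//B3LYP-D3(BJ)/def2-SVP in the gas phase, unless something else is named, and a barrier is counted from the minimum at the reactant end of the path. The calculation finds a barrier in electronic energy above the minimum at the reactant end of the path at ωB97M-V/def2-TZVP//B3LYP-D3(BJ)/def2-SVP in the gas phase that comes to 31.4 kcal/mol. Turning to the height of the climb, the blind forecast of 27.0 kcal/mol for the barrier in electronic energy above the minimum at the reactant end of the path at ωB97M-V/def2-TZVP//B3LYP-D3(BJ)/def2-SVP in the gas phase was 4.4 kcal/mol too low.

Now take the kinds of energy one at a time. Zero-point energy comes in here, and the calculation reaches a barrier in electronic energy with zero-point energy above the minimum at the reactant end of the path at ωB97M-V/def2-TZVP//B3LYP-D3(BJ)/def2-SVP in the gas phase that comes to 29.7 kcal/mol. Enthalpy comes next, with a barrier in enthalpy above the minimum at the reactant end of the path at ωB97M-V/def2-TZVP//B3LYP-D3(BJ)/def2-SVP in the gas phase that comes to 29.7 kcal/mol. Harmonic free energy then shows a barrier in free energy (harmonic, 1 atm) above the minimum at the reactant end of the path at ωB97M-V/def2-TZVP//B3LYP-D3(BJ)/def2-SVP in the gas phase that comes to 29.8 kcal/mol.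

The treatment of low modes after Grimme gives each vibration an entropy between that of a harmonic oscillator and that of a free rotor, closer to the rotor the softer the vibration, and it leaves zero-point energy and enthalpy harmonic. Treated that way, the free energy shows a barrier in free energy (low modes after Grimme, 1 atm) above the minimum at the reactant end of the path at ωB97M-V/def2-TZVP//B3LYP-D3(BJ)/def2-SVP in the gas phase that comes to 29.8 kcal/mol. The standard state remains, and the harmonic treatment has a barrier in free energy (harmonic, 1 M) above the minimum at the reactant end of the path at ωB97M-V/def2-TZVP//B3LYP-D3(BJ)/def2-SVP in the gas phase that comes to 29.8 kcal/mol. The low-mode treatment at that standard state brings a barrier in free energy (low modes after Grimme, 1 M) above the minimum at the reactant end of the path at ωB97M-V/def2-TZVP//B3LYP-D3(BJ)/def2-SVP in the gas phase that comes to 29.8 kcal/mol.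

That leaves the place where the step leads, the open-chain product. The geometry level gives a reaction energy in electronic energy between the minima at the two ends of the path at B3LYP-D3(BJ)/def2-SVP in the gas phase that comes to 20.5 kcal/mol. The step ends with a reaction energy in electronic energy between the minima at the two ends of the path at ωB97M-V/def2-TZVP//B3LYP-D3(BJ)/def2-SVP in the gas phase that comes to 22.9 kcal/mol. The blind forecast of 4.0 kcal/mol for the reaction energy in electronic energy between the minima at the two ends of the path at ωB97M-V/def2-TZVP//B3LYP-D3(BJ)/def2-SVP in the gas phase was 18.9 kcal/mol too low.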